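`COC(=O)[CH:6]=[N+:7]=[N-:4].Fc1ccc(C[C:2]#[CH:1])cc1`

The question: what barrier and what reaction energy does one saddle point of this step give at each level of theory applied to its structures?

In the diazo partner, C6 carries the ester group and one hydrogen, N7 stands next to C6, and N4 is the end of the chain. In the alkyne, C1 is the terminal carbon and carries one hydrogen, while C2 carries a methylene group that leads to a fluorinated benzene ring. The reaction as drawn is `COC(=O)[CH:6]=[N+:7]=[N-:4].Fc1ccc(C[C:2]#[CH:1])cc1>>COC(=O)[C@H:6]1[N:7]=[N:4][CH:1]=[C:2]1Cc1ccc(F)cc1`. As drawn, from left to right, this step is a 1,3-dipolar cycloaddition of a diazo compound to an alkyne.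

Two bonds form, C6-C2 and N4-C1, and the drawn product has a five-membered ring of C6, N7, N4, C1 and C2. C6-N7 drops to a single bond, and C1-C2 drops from a triple to a double bond. The saddle point was located at B3LYP-D3(BJ)/def2-SVP, and there the reacting atoms form a ring of five atoms. The same level supplied the minima on both sides. Every other level here is a single point on those structures.

How high is the barrier at the level of the geometry, and what is the reaction energy there? How far do both numbers differ when only the basis set changes, when only the functional changes, and when both change?

What follows is electronic energy at B3LYP-D3(BJ)/def2-SVP in the gas phase, with each barrier counted from the separated molecules, wherever nothing else is named. The calculation gives a barrier of 11.9 kcal/mol in electronic energy above the separated molecules at B3LYP-D3(BJ)/def2-SVP in the gas phase. For the two ends of the step it gives a -48.9 kcal/mol reaction energy in electronic energy between the separate, relaxed molecules of the two sides at B3LYP-D3(BJ)/def2-SVP in the gas phase.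

The first single point changes the basis set alone. It yields a barrier of 16.2 kcal/mol in electronic energy above the separated molecules at B3LYP-D3(BJ)/def2-TZVP//B3LYP-D3(BJ)/def2-SVP in the gas phase. The two ends of the step stand at a -42.6 kcal/mol reaction energy in electronic energy between the separate, relaxed molecules of the two sides at B3LYP-D3(BJ)/def2-TZVP//B3LYP-D3(BJ)/def2-SVP in the gas phase. In electronic energy in the gas phase, the change from B3LYP-D3(BJ)/def2-SVP to B3LYP-D3(BJ)/def2-TZVP//B3LYP-D3(BJ)/def2-SVP raises the barrier, counted from the separated molecules, by 4.3 kcal/mol.

The second single point changes the functional alone and keeps the basis set of the geometry's own level. Here the step has a barrier of 11.5 kcal/mol in electronic energy above the separated molecules at PBE0-D3(BJ)/def2-SVP//B3LYP-D3(BJ)/def2-SVP in the gas phase. Its two ends show a -57.3 kcal/mol reaction energy in electronic energy between the separate, relaxed molecules of the two sides at PBE0-D3(BJ)/def2-SVP//B3LYP-D3(BJ)/def2-SVP in the gas phase. In electronic energy in the gas phase, the change from B3LYP-D3(BJ)/def2-SVP to PBE0-D3(BJ)/def2-SVP//B3LYP-D3(BJ)/def2-SVP moves the barrier, counted from the separated molecules, by 0.4 kcal/mol: the two values count as about the same.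

Two levels remain, and each differs from the geometry's own level in functional and basis set alike. The first of them delivers a barrier of 17.0 kcal/mol in electronic energy above the separated molecules at M06-2X/6-311+G(d,p)//B3LYP-D3(BJ)/def2-SVP in the gas phase. Between the two ends, the same single points give a -47.7 kcal/mol reaction energy in electronic energy between the separate, relaxed molecules of the two sides at M06-2X/6-311+G(d,p)//B3LYP-D3(BJ)/def2-SVP in the gas phase. In electronic energy in the gas phase, the change from B3LYP-D3(BJ)/def2-SVP to M06-2X/6-311+G(d,p)//B3LYP-D3(BJ)/def2-SVP raises the barrier, counted from the separated molecules, by 5.1 kcal/mol.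

The last level assigns the step a barrier of 17.5 kcal/mol in electronic energy above the separated molecules at ωB97X-D/6-311+G(d,p)//B3LYP-D3(BJ)/def2-SVP in the gas phase. Its figure for the two ends is a -51.1 kcal/mol reaction energy in electronic energy between the separate, relaxed molecules of the two sides at ωB97X-D/6-311+G(d,p)//B3LYP-D3(BJ)/def2-SVP in the gas phase. In electronic energy in the gas phase, the change from B3LYP-D3(BJ)/def2-SVP to ωB97X-D/6-311+G(d,p)//B3LYP-D3(BJ)/def2-SVP raises the barrier, counted from the separated molecules, by 5.6 kcal/mol.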